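How high is the barrier for this step on copper? Start with the drawing: `[Cu:1]<-1([B:5]2OC(C)(C(C)(O2)C)C)(<-[CH:2](=[CH2:3]1)CSc1nc(-c2ccc(OC)cc2)c([nH]1)-c1ccc(cc1)OC)<-[P:4](C(C)C)(C(C)C)C(C)C>>[Cu:1]([C@H:2]([CH2:3][B:5]1OC(C)(C(C)(O1)C)C)CSc1nc(c([nH]1)-c1ccc(cc1)OC)-c1ccc(cc1)OC)<-[P:4](C(C)C)(C(C)C)C(C)C`. An arrow in the drawing shows a ligand atom that lends electrons to the metal, and neighbouring carbons with arrows are held side-on as one unit. The ligands on Cu1 at the start include triisopropylphosphine. Also on Cu1 are the pinacol boryl group B5 and the alkene C2-C3, whose C2 carries a thioether arm ending in an imidazole with methoxyphenyl groups. The step is an insertion of an alkene into a copper-boron bond that leaves copper on the inner carbon. As drawn, C3-B5 forms while Cu1-B5 and Cu1-C3 break. The source of the energies and structures is OrbMol v2, which is a neural network potential; OrbMol v2 aims to copy ωB97M-V/def2-TZVPD, and a small network taught at this level on like steps corrected energies and geometries alike. The complex was treated as a singlet at all three points.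

The forecaster had the structures, the type of step, the method and a remark on the start, but no number. The forecaster placed the alkene side-on on copper, with the boryl group B5 beside it and the strongly donating phosphine P4 across the triangle. It reasoned that the empty orbital on boron and the electron-rich copper-boron bond would let the boryl group migrate readily, with the less hindered alkene end C3 moving toward B5 while copper stayed on the substituted carbon C2. It pictured a saddle point with copper, C2, C3 and B5 nearly coplanar, and it mistakenly assumed that turning the alkene into that plane would cost back-donation, which in such a trigonal copper complex is strongest with the alkene in the plane; it judged that this supposed loss would be offset as the empty boron orbital took density from the alkene. It expected the pinacol oxygens, the isopropyl groups and the alkyl substituent to add mild penalties, with the sulfur-bearing arm perhaps offering weak stabilisation, and it settled on a modest barrier. The forecaster reasoned that trading the alkene pi bond and the copper-boron bond for a strong carbon-boron bond and a copper-carbon bond, leaving nearly linear copper, made the step clearly downhill. From that downhill drive it judged the saddle point early to moderately early, with the copper-boron bond only modestly stretched.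

Now the calculation. The zero is the starting minimum, in gas-phase electronic energy. The step takes a climb of 16.1 kcal/mol to the saddle point. The path began from one initial conformer. For the barrier the guess was 12.0 kcal/mol, 4.1 kcal/mol too low. The step ends 16.9 kcal/mol below its start. From there the step faces a return barrier of 33.0 kcal/mol. The forecast of -24.0 kcal/mol for end minus start ended up 7.1 kcal/mol too low.

On to the lengths around copper. Cu1-B5 passes from 2.03 Å in the first minimum to 2.08 Å in the transition state. On Cu1-B5 at the transition state the forecaster said 2.13 Å, which is 0.05 Å too long. At the saddle point Cu1-C3 comes to 1.99 Å; it is 2.03 Å in the first minimum and 2.91 Å in the second minimum. In the first minimum Cu1-C2 is 2.09 Å, at the saddle point 2.01 Å, in the second minimum 1.96 Å. Cu1-P4 is 2.25 Å in the first minimum, 2.18 Å in the transition state and 2.22 Å in the second minimum. C2-C3 moves from 1.38 Å through 1.48 Å at the saddle to 1.54 Å. C3-B5 is 1.56 Å in the second minimum. The saddle-point length of C3-B5 is left out, as the method fixes it less well. The drawing fixed the direction of addition, the calculation did not choose it, and the direction with Cu1 on C3 is not told here. No other reactive group of the molecule was tested.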